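`COC[CH:7]=[CH2:10].C[C:6](=[O:1])[O:3][OH:9]>>COC[C@H:7]1[CH2:10][O:9]1.C[C:6]([OH:1])=[O:3]`

`[CH2:10]=[CH2:7].C[C:6](=[O:1])[O:3][OH:9]>>[CH2:10]1[CH2:7][O:9]1.C[C:6]([OH:1])=[O:3]`

One class holds both reactions shown: taken from left to right as drawn, either one is an epoxidation of an alkene by a peracid (the Prilezhaev reaction).

The methoxymethyl member and the hydrogen member share one partner on each side: the peracid on the left-hand side and acetic acid on the right-hand side. Beside the peracid stands an alkene, and beside the acetic acid an epoxide, a three-membered ring of C7, C10 and O9. In the methoxymethyl member the alkene is allyl methyl ether; in the hydrogen member it is ethene. The bond changes read the same in both. New on the right-hand side are C10-O9, C7-O9 and H9-O1. Gone are O9-H9 and O9-O3. C10-C7 drops to a single bond, O3-C6 rises to a double bond and C6-O1 drops to a single bond.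

The one group that is changed sits on C7. In the methoxymethyl member, C7 carries a methoxymethyl group on both sides, and in the hydrogen member a hydrogen stands in its place. That puts the group directly on an atom whose bonds change: on an alkene carbon on the left-hand side and on a ring carbon on the right-hand side. Its methylene carbon is the atom bonded to C7; its ether oxygen and methyl carbon stand further off.

Only the level changes; the reaction energies stay electronic and in the gas phase; the same structures, those optimised at B3LYP-D3(BJ)/def2-SVP, are used at both levels; right-hand side less left-hand side, taken between the separate, relaxed molecules of the two sides: that is either member's reaction energy; lower means further towards the negative; at 1.0 kcal/mol or less apart, two reaction energies are too close to call.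

The methoxymethyl member has a reaction energy of -48.6 kcal/mol at B3LYP-D3(BJ)/def2-SVP, the hydrogen member one of -46.1 kcal/mol: a difference of 2.5 kcal/mol, and the methoxymethyl member lies lower.

The methoxymethyl member's reaction energy at B3LYP-D3(BJ)/def2-TZVP amounts to -45.3 kcal/mol, the hydrogen member's to -44.2 kcal/mol; the methoxymethyl member's reaction energy is the lower of the two, by 1.1 kcal/mol.

The difference, the hydrogen member's reaction energy less the methoxymethyl member's, is itself a reaction energy: that of a formal exchange, the hydrogen member's reaction run forwards and the methoxymethyl member's run backwards.

Putting B3LYP-D3(BJ)/def2-TZVP in place of B3LYP-D3(BJ)/def2-SVP shifts the methoxymethyl member's reaction energy by +3.3 kcal/mol and the hydrogen member's by +1.9 kcal/mol; that takes the difference from +2.5 kcal/mol to +1.1 kcal/mol: a change of 1.4 kcal/mol.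

For 570 pairs from 412 reactions of the class, the median sizes are 2.9 kcal/mol for the shift of a reaction energy and 0.2 kcal/mol for the change of a difference; in eight pairs out of ten the change stays at 0.5 kcal/mol or less; a lower member is named at B3LYP-D3(BJ)/def2-SVP in 314 pairs; at B3LYP-D3(BJ)/def2-TZVP that member stays lower in 302, gives way in none, and the call is too close in 12; this pair was itself counted.

In the case of one more pair from this class, the difference at B3LYP-D3(BJ)/def2-SVP serves as the estimate at B3LYP-D3(BJ)/def2-TZVP, to within 0.5 kcal/mol eight times out of ten; the lower member stays the lower in 302 of 314 pairs that can be ranked; single reaction energies are shifted at least twice as much, 2.9 kcal/mol against 0.2 kcal/mol in the median; whether either level is right in itself, these counts do not say.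

This pair's own difference changes by 1.4 kcal/mol between the two settings, outside the rule's 0.5 kcal/mol; and the methoxymethyl member keeps the lower reaction energy from B3LYP-D3(BJ)/def2-SVP to B3LYP-D3(BJ)/def2-TZVP.

How often such an estimate holds was counted on some computed cases of the class; for further cases it may hold less often.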